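Two bonds have to be made in `Clc1ccccc1[N:6]=[N+:3]=[N-:5].FC(F)C[C:9]#[CH:1]>>FC(F)C[c:9]1[n:5][n:3][n:6](-c2ccccc2Cl)[cH:1]1`: N6-C1 and N5-C9. Nothing is drawn as breaking. Trust none of the labels until they have been checked against the structures. In `[N-:5]=[N+:3]=[N:6]c1ccccc1Cl`, N6 is the azide nitrogen that carries the benzene ring, N5 is the terminal azide nitrogen, and N3 stands between the two. The chlorine sits on the ring carbon next to the one that bears N6. In `[CH:1]#[C:9]CC(F)F`, C1 is the alkyne carbon that carries hydrogen, and C9 is the alkyne carbon that carries the difluoroethyl group. The left side of the drawing has C1-C9 as a triple bond and N3-N5 as a double bond. The drawing pairs N6 with C1 and N5 with C9, so in `FC(F)C[c:9]1[cH:1][n:6](-c2ccccc2Cl)[n:3][n:5]1` the carbon with the chain is joined to N5, and the carbon with hydrogen is joined to N6. The product as drawn holds a five-membered ring of three nitrogens and two carbons.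

The step drawn here, read from left to right, is a 1,3-dipolar cycloaddition of an azide to an alkyne.

Energies and distances have to come from the calculation. By bond order is meant the Wiberg bond order in the IAO basis, by charge the IAO charge. The setting, unless another is named: electronic energy, B3LYP-D3(BJ)/def2-SVP, the gas phase, with a barrier measured from the complex of the two partners.

How far apart do N6 and C1, and N5 and C9, stand on the climb? The point at 25% of the stretch of the path in which the bonds change has an electronic energy at B3LYP-D3(BJ)/def2-SVP in the gas phase of 19.9 kcal/mol above the complex of the two partners, with 2.23 Å for N6-C1 (bond order 0.22), 2.24 Å for N5-C9 (0.23). Where does the transition state lie? The transition state comes at 31% of the stretch of the path in which the bonds change. And how far have the bond changes come there? Judged by how far the bond changes have come at the transition state, 23% on average (under 40% early, over 60% late), the transition state is early; the per cent of the stretch says where it lies on the way, which is another measure. How high is that saddle point? The calculation finds a barrier that comes to 20.3 kcal/mol above the complex of the two partners, in electronic energy at B3LYP-D3(BJ)/def2-SVP in the gas phase. A second level gives a barrier that comes to 24.0 kcal/mol above the complex of the two partners, in electronic energy at ωB97M-V/def2-TZVP//B3LYP-D3(BJ)/def2-SVP in the gas phase.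

Beyond the saddle point, what has become of N6-C1 and N5-C9? The point at 99% of the stretch of the path in which the bonds change has an electronic energy at B3LYP-D3(BJ)/def2-SVP in the gas phase of 45.8 kcal/mol below the complex of the two partners, with 1.46 Å for N6-C1 (bond order 1.16), 1.39 Å for N5-C9 (1.26). The path goes on beyond the point at 99% of that stretch: the energy there is still 20.0 kcal/mol above the minimum at the product end of the path. The calculation gives a -65.8 kcal/mol reaction energy between the minima at the two ends of the path, in electronic energy at B3LYP-D3(BJ)/def2-SVP in the gas phase.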